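How far apart do this step's two barriers lie, and what do I allow for on a next step of its class?

Begin with what sits at the reacting atoms in `CC(C)(N)C1C[CH:4]=[CH:7]1.O=[CH2:6]>>CC(C)(N)C1C[CH:4]([CH:6]=O)[CH2:7]1`: C4 and C7 are the two alkene carbons of a cyclobutene, each with one hydrogen, and C6 is the carbonyl carbon of formaldehyde, with H6 as one of its two hydrogens. The steps of one class all share one pattern of changing bonds between the same elements; in this step a carbon-carbon bond forms, a carbon-hydrogen bond forms, a carbon-hydrogen bond breaks and a carbon-carbon double bond becomes a single bond; the members are steps that start from two molecules, taken from a public data set and computed anew. Of a structure only the changing bonds, and which of them have an atom in common, decide on membership; 10 non-hydrogen atoms is the largest member's size.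

Now the cyclobutene in detail. Its ring has four carbons: C4, C7, a methylene carbon bonded to C4 and a carbon bonded to C7. This carbon bonded to C7 carries one hydrogen and the ring's only substituent, a carbon with two methyl groups and an amino group. Two carbons separate the amino nitrogen from C7. Formaldehyde has nothing on C6 beyond its oxygen and two hydrogens.

H6 moves from one partner to the other: C6-H6 breaks and C7-H6 is the new bond. C4-C6 is a new bond as well, and C4-C7 drops to a single bond. At the saddle point C4, C6, C7 and H6 form a ring of four atoms. The product is a cyclobutane in which C4 now bears an aldehyde group, with C6 as its carbon, and C7 now bears two hydrogens.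

On geometries from B3LYP-D3(BJ)/def2-SVP throughout: electronic energies in the gas phase, with barriers from the separated molecules. +2.4 kcal/mol: by so much this step's barrier moves from B3LYP-D3(BJ)/def2-SVP, 41.7 kcal/mol, to ωB97M-V/def2-TZVP, 44.1 kcal/mol. The 86 steps of its class computed alike show +3.6 kcal/mol in the median for that change, eight of ten between +1.1 kcal/mol and +5.8 kcal/mol: this step lies inside that span. For a next step computed alike expect the barrier at ωB97M-V/def2-TZVP within 2.5 kcal/mol of its barrier at B3LYP-D3(BJ)/def2-SVP plus the class's median: it held in eight of ten or more of these steps. Left as it stands, this step's 41.7 kcal/mol at B3LYP-D3(BJ)/def2-SVP lies 2.4 kcal/mol from its barrier at ωB97M-V/def2-TZVP; with the median added the sum reads 45.3 kcal/mol and misses by 1.2 kcal/mol: within the allowance. This step is itself among the 86 steps counted.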